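Student: Which bonds have to change in `NC(=O)[CH2:3][CH2:6][CH2:7][OH:5]>>[O:5]=[CH2:7].[H][H].NC(=O)[CH:3]=[CH2:6]`, and what becomes of the barrier of this step?

Tutor: H3-H5 has to be made, and C3-H3, C6-C7 and O5-H5 have to be broken. The steps of one class all share one pattern of changing bonds between the same elements; in this step a hydrogen-hydrogen bond forms, a carbon-carbon bond breaks, a carbon-hydrogen bond breaks, a hydrogen-oxygen bond breaks, a carbon-carbon single bond becomes a double bond and a carbon-oxygen single bond becomes a double bond; the members are steps that start from one molecule, taken from two public data sets and computed anew. Of a structure only the changing bonds, and which of them have an atom in common, decide on membership; 8 non-hydrogen atoms is the largest member's size.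

The reactant is one open chain of four carbons, with an amide group at one end and a hydroxyl group at the other. C3 is the methylene bonded to the amide carbonyl carbon, and H3 is one of its two hydrogens. C6 is the methylene between C3 and C7. C7 is the methylene that bears the hydroxyl oxygen O5, and H5 is the hydroxyl hydrogen. At the saddle point H3, C3, C6, C7, O5 and H5 form a ring of six atoms. Three molecules stand on the product side. One is a hydrogen molecule made of H5 and H3. One is formaldehyde: C7-O5 rises to a double bond, and C7 bears two hydrogens. The third is acrylamide: C3-C6 rises to a double bond, C3 bears the amide group and one hydrogen, and C6 is a methylene end.

One level throughout, B3LYP-D3(BJ)/def2-SVP, gas phase, geometries and harmonic frequencies included; in this class one molecule passes through the saddle point; each barrier is taken from the minimum at the reactant end of the path. A barrier with zero-point energy is the electronic barrier plus the change in the energy that vibrations retain at absolute zero. With zero-point energy the barrier of this step reads 74.6 kcal/mol, in electronic energy 81.8 kcal/mol: they differ by the correction, -7.2 kcal/mol. Four in five of 41 counted steps of the class show a correction from -8.4 kcal/mol to -6.2 kcal/mol, median -7.3 kcal/mol; this step's correction lies inside that range. For a further step of the class: its electronic barrier less 7.3 kcal/mol, margin 1.1 kcal/mol: enough in at least four of five counted steps. The rule's answer for this step is 74.5 kcal/mol, the calculated barrier 74.6 kcal/mol; they part by 0.1 kcal/mol: inside the margin. This step's electronic barrier is better taken from ωB97M-V/def2-TZVP, which on the same geometries gives 90.7 kcal/mol.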